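`C[CH:9]=[N+:6]=[N-:7].Fc1cccc(C[C:3]#[CH:1])c1`

Groups first. The diazo carbon C9 of `CC=[N+]=[N-]` carries a methyl group and one hydrogen. The alkyne `[CH:1]#[C:3]Cc1cccc(F)c1` has a methylene on its inner carbon C3, and that methylene links it to a benzene ring with fluorine meta to the link; the terminal carbon C1 carries one hydrogen. The step as drawn: `C[CH:9]=[N+:6]=[N-:7].Fc1cccc(C[C:3]#[CH:1])c1>>C[C@H:9]1[N:6]=[N:7][CH:1]=[C:3]1Cc1cccc(F)c1`. The step drawn here, read from left to right, is a 1,3-dipolar cycloaddition of a diazo compound to an alkyne. In the diazo compound the chain runs C9, N6, N7, with a formal plus charge on N6 and a formal minus charge on N7. Two bonds form: C9-C3 and N7-C1. The diazo carbon joins the inner alkyne carbon, and the terminal nitrogen joins the terminal alkyne carbon. C9-N6 drops to a single bond, and C3-C1 drops to a double bond. The new ring holds five atoms, three carbons and two nitrogens, and carries no formal charge. C9 is now a saturated stereocentre bearing methyl, hydrogen, N6 and C3. Barriers from the complex of the two partners, in electronic energy, in the gas phase, on geometries optimised at B3LYP-D3(BJ)/def2-SVP. The barrier of this step: 20.3 kcal/mol at M06-2X/def2-TZVP; 18.9 kcal/mol at ωB97M-V/def2-TZVP; the move, -1.4 kcal/mol. Computed alike, 54 steps of its class show a median move of -1.5 kcal/mol; the middle eight tenths reach from -2.1 kcal/mol to -1.1 kcal/mol: this step lies inside that span. For a next step computed alike expect the barrier at ωB97M-V/def2-TZVP within 0.6 kcal/mol of its barrier at M06-2X/def2-TZVP plus the class's median: in the class itself that held for eight of ten or more of the steps. With nothing added this step's barriers at M06-2X/def2-TZVP and at ωB97M-V/def2-TZVP lie 1.4 kcal/mol apart; after the median is added the sum, 18.8 kcal/mol, stands 0.1 kcal/mol away, within the allowance. The 54 steps counted include this step.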